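From `[H]/N=[CH:6]/[O:4][NH:5]C>>[H]/N=[CH:6]/[N@@H+:5](C)[O-:4]`, the bonds to account for are N5-C6, to be made, and C6-O4, to be broken. The steps classed with this one are steps that start from one molecule, taken from two public data sets and computed anew; they share one pattern of bonds with it: a carbon-nitrogen bond forms and a carbon-oxygen bond breaks. The sorting looks at the changing bonds and at which of them share an atom, at nothing beyond in the molecule; the members hold up to 10 non-hydrogen atoms.

The reactant is an open chain of five non-hydrogen atoms and carries no formal charge. Reading the drawing from the left: an imine nitrogen with one hydrogen on it, double-bonded to C6. C6 carries one hydrogen of its own, and its remaining single bond goes to O4. O4 has two neighbours, C6 and N5. N5 bears O4, one hydrogen and a methyl group. C6 and N5 are both bonded to O4 in the reactant, so only O4 separates the two atoms of the new bond. The two changing bonds share C6, which exchanges O4 for N5 as its single-bond partner.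

New in the product is the bond N5-C6. N5 now has four substituents, namely C6, O4, the methyl group and its hydrogen, and it bears a formal positive charge. With C6-O4 lost, O4 is bonded to N5 alone and bears a formal negative charge. N5 is drawn as a stereocentre.

In this class one molecule passes through the saddle point; its barriers here are measured from the minimum at the reactant end of the path, at B3LYP-D3(BJ)/def2-SVP, on that level's own geometries and harmonic frequencies, the gas ideal at 1 atm, 298.15 K. A free energy of activation holds more than the electronic barrier: the changes in zero-point energy and thermal enthalpy, and the entropy change times minus the temperature. A correction of -0.2 kcal/mol leads from this step's barrier of 43.8 kcal/mol in electronic energy to 43.6 kcal/mol in free energy. Four in five of 111 counted steps of the class show a correction from -2.4 kcal/mol to -0.5 kcal/mol, median -1.6 kcal/mol; this step's correction lies over that range. A margin of 1.1 kcal/mol around the electronic barrier less 1.6 kcal/mol took in at least four in five of these steps: keep it for a further step. For this step the median correction gives 42.2 kcal/mol, the computed barrier 43.6 kcal/mol: a gap of 1.4 kcal/mol, outside the margin.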